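In `C[C@@H](O)[C@@H:9](C)[C:4]#[N:6]` the carbon C9 carries a methyl group, a hydrogen, the carbon that bears the hydroxyl group, and the cyano group, which is attached through its carbon C4. N6 is the outer end of that cyano group and has C4 as its only neighbour.

What has to change to reach `C[C@@H](O)[C@@H:9](C)[N+:6]#[C-:4]`? The two-atom unit is still there and is still drawn with a triple bond, but it is now attached to C9 through N6, with a formal positive charge on N6 and a formal negative charge on C4. So C9-C4 breaks and C9-N6 forms. The methyl group, the hydroxyl-bearing carbon and both stereocentres are drawn as they were.

What does the saddle point look like? C9, C4 and N6 are the only reacting atoms, and at the saddle point they form a ring of three atoms.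

How high is the climb to that ring? A convention comes before any energy: the level is B3LYP-D3(BJ)/def2-SVP in the gas phase and the energies are given in electronic energy, unless something else is named; a barrier is counted from the minimum at the reactant end of the path. For the geometry's own level the calculation gives a barrier of 62.5 kcal/mol in electronic energy above the minimum at the reactant end of the path at B3LYP-D3(BJ)/def2-SVP in the gas phase.

Where does the isocyanide end of the path lie against the nitrile end? The calculation gives a reaction energy of 18.5 kcal/mol in electronic energy between the minima at the two ends of the path at B3LYP-D3(BJ)/def2-SVP in the gas phase.

How much do these two numbers move when another functional with another basis set is applied as a single point to the same optimised structures? Taking one functional, the calculation gives a barrier of 58.1 kcal/mol in electronic energy above the minimum at the reactant end of the path at M06-2X/def2-TZVP//B3LYP-D3(BJ)/def2-SVP in the gas phase. As for the shift, going from B3LYP-D3(BJ)/def2-SVP to M06-2X/def2-TZVP//B3LYP-D3(BJ)/def2-SVP, in electronic energy in the gas phase, lowers the barrier, counted from the minimum at the reactant end of the path, by 4.4 kcal/mol. For the two ends of the path it gives a reaction energy of 18.7 kcal/mol in electronic energy between the minima at the two ends of the path at M06-2X/def2-TZVP//B3LYP-D3(BJ)/def2-SVP in the gas phase.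

And the remaining functional? Here the calculation gives a barrier of 57.1 kcal/mol in electronic energy above the minimum at the reactant end of the path at ωB97M-V/def2-TZVP//B3LYP-D3(BJ)/def2-SVP in the gas phase. For the two ends of the path it gives a reaction energy of 19.0 kcal/mol in electronic energy between the minima at the two ends of the path at ωB97M-V/def2-TZVP//B3LYP-D3(BJ)/def2-SVP in the gas phase. As for the shift in the barrier, going from B3LYP-D3(BJ)/def2-SVP to ωB97M-V/def2-TZVP//B3LYP-D3(BJ)/def2-SVP, in electronic energy in the gas phase, lowers the barrier, counted from the minimum at the reactant end of the path, by 5.4 kcal/mol.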